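At the reactant end of the path every bond still stands as drawn, and there are two molecules to look at. One is `C/[N:5]=[NH+:1]/[CH-:7]C`: a methyl group on N5, a double bond from N5 to N1, a hydrogen and the positive charge on N1, and then C7, which carries a hydrogen, a methyl group and the negative charge. The other is propane, `C[CH2:8]C`, with H8 on its central carbon, C8. Propane carries no functional group, so the only handle on it here is a carbon-hydrogen bond.

Written out, the reaction is `C/[N:5]=[NH+:1]/[CH-:7]C.C[CH2:8]C>>C[NH:5][NH:1][CH:7](C)[CH:8](C)C`.

Lay the two sides next to each other and the bookkeeping is plain. C7-C8 forms, a new carbon-carbon bond from the negatively charged carbon to the middle of propane. C8-H8 breaks and N5-H8 forms, so H8 ends up on N5. N1-N5 drops to a single bond. The product as drawn carries no formal charge: the plus on N1 and the minus on C7 are gone. The reacting atoms C7, N1, N5, H8 and C8 make up a ring of five atoms at the transition state.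

A synthetic chemist wants three things from this. How high is the pass? Where along the path does it lie? And do the three bonds that are made or cut change together or one after the other?

Some ground rules for the numbers: unless something else is named, an energy here is an electronic energy at B3LYP-D3(BJ)/def2-SVP in the gas phase, and a barrier is counted from the complex of the two partners. Likewise, the bond orders are of Wiberg's kind, in the IAO basis.

Keep an eye on H8 with its two neighbours C8 and N5, and on the gap between C7 and C8. At 25% of the stretch of the path in which the bonds change the electronic energy at B3LYP-D3(BJ)/def2-SVP in the gas phase is 28.2 kcal/mol above the complex of the two partners, with C7-C8 at 2.53 Å (bond order 0.12), N5-H8 at 1.50 Å (0.23), C8-H8 at 1.18 Å (0.71).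

Now to the top of the pass. The transition state comes at 34% of the stretch of the path in which the bonds change, and judged by how far the bond changes have come, the transition state is central. Its height comes out as a 36.7 kcal/mol barrier in electronic energy above the complex of the two partners at B3LYP-D3(BJ)/def2-SVP in the gas phase. Beside it stands a 38.5 kcal/mol barrier in electronic energy above the complex of the two partners at ωB97M-V/def2-TZVP//B3LYP-D3(BJ)/def2-SVP in the gas phase.

Then the question of order, taking each bond in turn. For the two bonds of H8, C8-H8 is half changed at 31% of the stretch of the path in which the bonds change, and N5-H8 is half changed at 32% of that stretch. For the new carbon-carbon bond, C7-C8 is half changed at 43% of that stretch. Now set that bond against the two bonds of H8. At the transition state, C7-C8 is less advanced than N5-H8, and at the transition state, C7-C8 is less advanced than C8-H8. As for the shape of the whole path, the path has a single stage.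

The next place to look is the far side of the pass, with C7 and C8 the atoms to watch. At 74% of the stretch of the path in which the bonds change the electronic energy at B3LYP-D3(BJ)/def2-SVP in the gas phase is 19.9 kcal/mol above the complex of the two partners, with C7-C8 at 2.15 Å (bond order 0.72), N5-H8 at 1.02 Å (0.86), C8-H8 at 1.98 Å (0.05). At 74% of that stretch the path is not yet at its end: the energy there lies 47.0 kcal/mol above the minimum at the product end of the path. For the whole step the calculation gives a reaction energy in electronic energy between the minima at the two ends of the path at B3LYP-D3(BJ)/def2-SVP in the gas phase that comes to -27.1 kcal/mol.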